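For the reaction `[CH:8]#[N+:3][CH2-:6].CC(C)C[CH:2]=[C:4](C)C>>CC(C)C[C@@H:2]1[CH2:6][N:3]=[CH:8][C:4]1(C)C`, what barrier does each level of theory give for its saddle point?

Two bonds have to be made, C8-C4 and C6-C2, and no bond breaks outright, while C4-C2 drops to a single bond and C8-N3 goes from a triple to a double bond. C8 and C6 flank N3 in the three-atom chain, and C4 and C2 are the two carbons of the double bond, so a ring closes. C4 carries two methyl groups and C2 an isobutyl group. The product is a five-membered ring. As drawn, from left to right, this step is a 1,3-dipolar cycloaddition of a nitrile ylide to an alkene. The saddle point and the minima on both sides were optimised at B3LYP-D3(BJ)/def2-SVP, and each of five other levels is a single point on those geometries. Two questions are open. How high is the barrier at each level, and how far does each value stand from the one at the level of the geometry?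

For the energies that follow, unless something else is named, an energy here is an electronic energy at B3LYP-D3(BJ)/def2-SVP in the gas phase and a barrier is counted from the separated molecules. The answer starts at the geometry's own level, where the climb to the saddle point comes out as a barrier of 9.6 kcal/mol at B3LYP-D3(BJ)/def2-SVP in the gas phase, in electronic energy, above the separated molecules. The first single point brings a barrier of 16.0 kcal/mol at B3LYP/6-31G(d)//B3LYP-D3(BJ)/def2-SVP in the gas phase, in electronic energy, above the separated molecules. The second returns a barrier of 17.3 kcal/mol at B3LYP/def2-SVP//B3LYP-D3(BJ)/def2-SVP in the gas phase, in electronic energy, above the separated molecules. From the third, the calculation has a barrier of 9.8 kcal/mol at M06-2X/6-31G(d)//B3LYP-D3(BJ)/def2-SVP in the gas phase, in electronic energy, above the separated molecules. The fourth yields a barrier of 11.9 kcal/mol at ωB97X-D/def2-SVP//B3LYP-D3(BJ)/def2-SVP in the gas phase, in electronic energy, above the separated molecules. The fifth closes the series with a barrier of 11.9 kcal/mol at ωB97M-V/def2-TZVP//B3LYP-D3(BJ)/def2-SVP in the gas phase, in electronic energy, above the separated molecules.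

Now the two ends of the step, the ring product set against the two reactants. The geometry's own level assigns a -66.8 kcal/mol reaction energy at B3LYP-D3(BJ)/def2-SVP in the gas phase, in electronic energy, between the separate, relaxed molecules of the two sides. In the same sequence as before, the first single point brings a -62.1 kcal/mol reaction energy at B3LYP/6-31G(d)//B3LYP-D3(BJ)/def2-SVP in the gas phase, in electronic energy, between the separate, relaxed molecules of the two sides. The second returns a -59.1 kcal/mol reaction energy at B3LYP/def2-SVP//B3LYP-D3(BJ)/def2-SVP in the gas phase, in electronic energy, between the separate, relaxed molecules of the two sides. The third has a -77.3 kcal/mol reaction energy at M06-2X/6-31G(d)//B3LYP-D3(BJ)/def2-SVP in the gas phase, in electronic energy, between the separate, relaxed molecules of the two sides. The fourth yields a -76.6 kcal/mol reaction energy at ωB97X-D/def2-SVP//B3LYP-D3(BJ)/def2-SVP in the gas phase, in electronic energy, between the separate, relaxed molecules of the two sides. The fifth closes with a -74.1 kcal/mol reaction energy at ωB97M-V/def2-TZVP//B3LYP-D3(BJ)/def2-SVP in the gas phase, in electronic energy, between the separate, relaxed molecules of the two sides.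

That leaves the second question, the distance of each barrier from the value at the level of the geometry. Beginning with the first single point, set against B3LYP-D3(BJ)/def2-SVP, B3LYP/6-31G(d)//B3LYP-D3(BJ)/def2-SVP raises the barrier, counted from the separated molecules, by 6.4 kcal/mol; both barriers are in electronic energy in the gas phase. For the second, set against B3LYP-D3(BJ)/def2-SVP, B3LYP/def2-SVP//B3LYP-D3(BJ)/def2-SVP raises the barrier, counted from the separated molecules, by 7.7 kcal/mol; both barriers are in electronic energy in the gas phase. For the third, set against B3LYP-D3(BJ)/def2-SVP, M06-2X/6-31G(d)//B3LYP-D3(BJ)/def2-SVP moves the barrier, counted from the separated molecules, by 0.2 kcal/mol: the two values count as about the same; both barriers are in electronic energy in the gas phase. Then, for the fourth, set against B3LYP-D3(BJ)/def2-SVP, ωB97X-D/def2-SVP//B3LYP-D3(BJ)/def2-SVP raises the barrier, counted from the separated molecules, by 2.3 kcal/mol; both barriers are in electronic energy in the gas phase. Finally, set against B3LYP-D3(BJ)/def2-SVP, ωB97M-V/def2-TZVP//B3LYP-D3(BJ)/def2-SVP raises the barrier, counted from the separated molecules, by 2.3 kcal/mol; both barriers are in electronic energy in the gas phase.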